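At the reactant end of the path, before any bond has started to change, the reaction as drawn is `CC(=O)[C@:7]1([Se@@:6](C)=[O:2])CCCC[CH2:9]1>>CC(=O)[C:7]1=[CH:9]CCCC1.C[Se:6][OH:2]`.

As drawn, from left to right, this step is a selenoxide syn elimination.

What is the reactant? Drawn plainly, it is `CC(=O)C1([Se@@](C)=O)CCCCC1`: a ring of six carbons in which one ring carbon, C7, carries two substituents. One is an acetyl group, joined to C7 through its carbonyl carbon. The other is a selenium atom, Se6, which bears a methyl group and a doubly bonded oxygen, O2. C7 has no hydrogen of its own.

What stands next to C7? Its ring neighbour C9 is a methylene carbon with two hydrogens, and one of these is the named H9. C9 bears no substituent beyond those hydrogens. The ring is completed by four further methylene carbons, and none of their bonds is among those that change.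

Which bonds form and which break? One bond forms: H9-O2. Two bonds break: H9-C9 and C7-Se6. The hydrogen H9 thereby passes from carbon to oxygen, and selenium leaves the ring carbon that held it.

Do any other bonds change? Two do, and both stay in place as bonds between the same atoms. C9-C7 rises to a double bond. Se6-O2 drops to a single bond.

What comes out at the product end? Two molecules come out. One is `CC(=O)[C:7]1=[CH:9]CCCC1`, the same ring of six carbons, now with a double bond in it. The acetyl group stays on C7, at one end of that double bond, and C9, at the other end, keeps one hydrogen. The other molecule is `C[Se:6][OH:2]`, in which Se6 still bears its methyl group and O2 now bears the former H9.

Which atoms make up the reacting core? They are H9, O2, Se6, C7 and C9. At the saddle point these reacting atoms form a ring of five atoms.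

At B3LYP-D3(BJ)/def2-SVP in the gas phase: electronic energies, counted from the minimum at the reactant end of the path; a bond's progress is the share made of its change in Wiberg bond order between the path's two ends. This step's barrier is 10.4 kcal/mol and its reaction energy -12.4 kcal/mol. At the saddle point H9-O2 measures 1.40 Å (bond order 0.31), H9-C9 measures 1.24 Å (bond order 0.57) and C7-Se6 measures 2.66 Å (bond order 0.32). 44%: so far, on the mean, the three forming and breaking bonds have come at the saddle point; over 73 steps of the class, computed alike, the median is 46%, and the middle eight tenths run from 44% to 48%: this step lies at the lower edge of that span, within a point of its end. Up to a reaction energy of -6.7 kcal/mol, their median, these steps make up the more downhill half, with saddle points at a median of 46%; the other half at 47%: within a point of each other: in this class the two halves do not part; this step is of the more downhill half. The 154 classes computed alike, cut in three by their median reaction energies: in the most downhill third (-108.0 kcal/mol to -35.0 kcal/mol) the classes' saddle points lie at a median of 26%, in the middle third at 39%, in the third at the uphill end (-10.0 kcal/mol to +38.3 kcal/mol) at 51%; this step's class, at -6.7 kcal/mol, is of the last third; for related steps textbooks know this direction, the more downhill the earlier the saddle point, as the Hammond postulate. Eight of ten or more of the steps of this step's class keep within 2 points of its median; allow for as much on a next step of the class. This step's barrier is better taken from ωB97M-V/def2-TZVP, which on the same geometries gives 20.2 kcal/mol.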